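A: The forecaster could see the two drawn structures, the list of bonds that change, the level and the medium. It could see no energy, no length and no bond order. The reactant is `C=[N:9][N:2](C)/[C:3](C)=[N:7]/N` and the product is `C=[N:9][N:7](N)/[C:3](C)=[N:2]/C`.

B: Read them off for me.

A: In the reactant N9, the nitrogen of the methyleneamino group, is bonded to N2, which bears a methyl group. C3 bears a methyl group and is drawn with a double bond to N7, which bears an amino group. In the product N9 is bonded to N7, and the double bond is drawn between C3 and N2. So N7-N9 forms and N2-N9 breaks. N2-C3 rises to a double bond, and C3-N7 drops to a single bond. The reacting atoms N9, N2, C3 and N7 make a ring of four atoms at the transition state.

B: What did the forecaster make of the height?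

A: The forecaster reasoned that the lone pair on N7 could reach N9 while the old bond stretches, and it thought that this should ease the step. The forecaster argued that a four-membered ring with three nitrogens would be costly. It reasoned that both bonds to N9 would be weak at once, and it thought that the breaking bond would need real energy. The height it guessed weighed these against one another.

B: And the shape?

A: The forecaster thought the two sides differ only in whether methyl or amino sits on the nitrogen that carries N9. It expected the two sides to lie close in energy, and it expected a transition state with neither side dominant. The two bonds to N9 should then be stretched alike, and the forecaster judged the saddle point to be central.

B: Geometry, then. What does the calculation give for the two bonds to N9?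

A: The calculation gives 2.10 Å for N7-N9 and 2.02 Å for N2-N9 at the transition state.

B: How far has each bond changed? Say what the measure is.

A: On the measure: the bond orders are of Wiberg's kind, in the IAO basis and the charges are IAO charges, at B3LYP-D3(BJ)/def2-SVP on the data set's geometries. The calculation gives a bond order of 0.39 for N7-N9 at the transition state and a bond order of 0.44 for N2-N9. On each bond's share: N7-N9 stands at 34% of its change in bond order, and N2-N9 stands at 60% of its change in bond order. On the pair: the two forming and breaking bonds have made 47% of their change in bond order on average.

B: And the frame of the ring?

A: The calculation gives a bond order of 1.50 for N2-C3 and a bond order of 1.37 for C3-N7.

B: Now the energies. What is the convention?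

A: On the convention: unless something else is named, an energy here is an electronic energy at B3LYP-D3/TZVP in the gas phase, and a barrier is counted from the reactant as the data set optimised it on its own. Bond orders and charges are ours, at B3LYP-D3(BJ)/def2-SVP on the geometries of the RGD1 data set; the energies are that set's own, at B3LYP-D3/TZVP; the set assigned the saddle point to this reaction with a trained classifier, and it reports no path followed from it at a DFT level. For the forward step the calculation gives a barrier of 64.3 kcal/mol in electronic energy at B3LYP-D3/TZVP in the gas phase (above the reactant as the data set optimised it on its own).

B: How do the two sides compare?

A: The calculation gives a -0.1 kcal/mol reaction energy in electronic energy at B3LYP-D3/TZVP in the gas phase (between the molecules of the two sides, each as the data set optimised it on its own). For the way back it gives a reverse barrier of 64.5 kcal/mol in electronic energy at B3LYP-D3/TZVP in the gas phase (above the product as the data set optimised it on its own).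

B: Item by item, then. The forming bond?

A: On N7-N9: the blind forecast of 1.95 Å for N7-N9 at the transition state was 0.15 Å too short, which counts as a hit.

B: The breaking bond?

A: On N2-N9: the forecast of 1.95 Å for N2-N9 was 0.07 Å too short, which counts as a hit.

B: The place of the saddle point?

A: On its position: the blind forecast that the transition state would be central holds: the saddle point is central.

B: And the height?

A: On the barrier: the blind forecast of 38.0 kcal/mol for the barrier in electronic energy at B3LYP-D3/TZVP in the gas phase (above the reactant as the data set optimised it on its own) was 26.3 kcal/mol too low.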